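How high is the barrier of the step below, and which kind of energy and which starting point does that height belong to?

The step is drawn as `CC(=O)OCC[C:1](=[O:4])[CH2:2][SiH3:7]>>CC(=O)OCC[C:1]([O:4][SiH3:7])=[CH2:2]`. On the left, the silyl group with Si7 sits on the methylene carbon C2, and C2 is bonded to the carbonyl carbon C1, which bears O4. The other side of C1 carries a two-carbon chain that ends at the oxygen of an ester group, and this group is drawn alike on both sides. Reading across the arrow, Si7-O4 forms and Si7-C2 breaks, while C2-C1 rises to a double bond and C1-O4 drops to a single bond.

As drawn, from left to right, this step is a 1,3-shift of a silyl group from carbon to oxygen.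

How high does the saddle point between these two ends stand, and how does that height change with the kind of energy? Unless something else is named, an energy here is an electronic energy at ωB97M-V/def2-TZVP on geometries from B3LYP-D3(BJ)/def2-SVP in the gas phase, and a barrier is counted from the reactant at its lowest located minimum. On this basis the calculation finds a barrier in electronic energy above the reactant at its lowest located minimum at ωB97M-V/def2-TZVP//B3LYP-D3(BJ)/def2-SVP in the gas phase that comes to 27.7 kcal/mol.

The next kind of energy brings a barrier in electronic energy with zero-point energy above the reactant at its lowest located minimum at ωB97M-V/def2-TZVP//B3LYP-D3(BJ)/def2-SVP in the gas phase that comes to 27.0 kcal/mol.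

The enthalpy of activation is the heat content of the saddle point minus that of the reactant, with the zero-point and thermal terms included at both points. This quantity appears as a barrier in enthalpy above the reactant at its lowest located minimum at ωB97M-V/def2-TZVP//B3LYP-D3(BJ)/def2-SVP in the gas phase that comes to 26.6 kcal/mol. Going from electronic energy to enthalpy at B3LYP-D3(BJ)/def2-SVP in the gas phase lowers the barrier, counted from the reactant at its lowest located minimum, by 1.1 kcal/mol.

Free energy comes next, and its plain form is a barrier in free energy (harmonic, 1 atm) above the reactant at its lowest located minimum at ωB97M-V/def2-TZVP//B3LYP-D3(BJ)/def2-SVP in the gas phase that comes to 27.4 kcal/mol. What do the treatment of the low modes and the standard state do to it? The treatment of the low modes enters with a barrier in free energy (low modes after Grimme, 1 atm) above the reactant at its lowest located minimum at ωB97M-V/def2-TZVP//B3LYP-D3(BJ)/def2-SVP in the gas phase that comes to 27.5 kcal/mol. The standard state enters with a barrier in free energy (harmonic, 1 M) above the reactant at its lowest located minimum at ωB97M-V/def2-TZVP//B3LYP-D3(BJ)/def2-SVP in the gas phase that comes to 27.4 kcal/mol. Both choices together appear in a barrier in free energy (low modes after Grimme, 1 M) above the reactant at its lowest located minimum at ωB97M-V/def2-TZVP//B3LYP-D3(BJ)/def2-SVP in the gas phase that comes to 27.5 kcal/mol. Going from electronic energy to free energy (low modes after Grimme, 1 M) at B3LYP-D3(BJ)/def2-SVP in the gas phase moves the barrier, counted from the reactant at its lowest located minimum, by 0.2 kcal/mol, which counts as about the same.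

From where is the count taken? Each barrier so far starts from the reactant at its lowest located minimum. The minimum at the reactant end of the path is a starting point of its own, and from there the saddle point stands at a barrier in electronic energy above the minimum at the reactant end of the path at ωB97M-V/def2-TZVP//B3LYP-D3(BJ)/def2-SVP in the gas phase that comes to 26.4 kcal/mol.

Where does the step lead? The step has a -6.7 kcal/mol reaction energy in electronic energy between the minima at the two ends of the path at B3LYP-D3(BJ)/def2-SVP in the gas phase. It also has a -9.5 kcal/mol reaction energy in electronic energy between the minima at the two ends of the path at ωB97M-V/def2-TZVP//B3LYP-D3(BJ)/def2-SVP in the gas phase.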